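Two bonds have to be made and none has to be broken outright in `[CH:2]#[N+:4][CH2-:5].CN(C)C(=O)[C:7](C)=[CH2:6]>>CN(C)C(=O)[C@@:7]1(C)[CH2:5][N:4]=[CH:2][CH2:6]1`: C2-C6 and C5-C7 form, and C6-C7 drops to a single bond. Take the partners one at a time. The first is a chain of three heavy atoms. C2 carries one hydrogen and a triple bond to N4, N4 bears the formal positive charge, and C5 is a methylene carbon with the formal negative charge. N4-C5 is drawn single on this side of the arrow and single again in the product. The second partner is an alkene with a dimethylamide group: C6 is its unsubstituted methylene end, and C7 carries a methyl group and the amide carbonyl carbon.

The chain has two ends, C2 and C5, and the alkene offers two carbons, C6 and C7, so each end of the chain has a carbon to meet. The labels give the pairing: the hydrogen-bearing end C2 goes to the methylene end C6, and the methylene carbon C5 goes to the substituted carbon C7. Follow the atoms round the product as drawn: C7, C5, N4, C2, C6 and back to C7, a five-membered ring. Inside that ring N4 is doubly bonded to C2, and the formal charges of N4 and C5 are absent from the product as drawn. C7 ends up with four different carbon neighbours, namely C5, C6, the methyl carbon and the amide carbonyl carbon, and the product is drawn as one of its two mirror forms. The dimethylamide group stands outside the ring on C7 and keeps its bonds as drawn. Both new bonds belong to the same step, and in the transition state that links the partners to the product the amide carbonyl group is s-trans to the reacting C6-C7 double bond. What remains is the height of that saddle point.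

No structure was relaxed in a solvent: each number there rests on single points at the gas-phase geometries and is set against the gas phase; energies are electronic, at B3LYP-D3(BJ)/def2-SVP, the barrier counted from the complex of the two partners; 0.5 kcal/mol or less counts as about the same. For this step the calculation gives a barrier of 12.1 kcal/mol in the gas phase. Acetonitrile lowers the barrier by 1.5 kcal/mol in the conductor-like model and lowers it by 1.3 kcal/mol in SMD. Toluene lowers the barrier by 0.7 kcal/mol in the conductor-like model and lowers it by 0.8 kcal/mol in SMD. Of the two solvents in the conductor-like model, acetonitrile gives the lower barrier, by 0.8 kcal/mol. Charges are IAO charges. The labelled atoms are C2 and C5, the two ends of the three-atom chain, N4, the nitrogen between them, and C6 and C7, the two alkene carbons; C2-C6 and C5-C7 form at them, and C6-C7 drops to a single bond. At the transition state the labelled atoms bear 0.14 e less charge, signs aside, than at the reactant end of the path. In every 100 steps computed alike whose labelled atoms bear over 0.10 e less charge, signs aside, at the transition state, acetonitrile in the conductor-like model lowers the barrier in 31, raises it in 33 and leaves it about the same in 36: this step belongs to the 31 with the lower barrier; in SMD acetonitrile lowers this step's barrier.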